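Given `C/[N:4]=[CH:3]\C.N[CH:6]=[O:8]>>C[N:4]1[CH:6](N)[O:8][CH:3]1C`, in which N4-C6 and C3-O8 have to be made while C3-N4 and C6-O8 drop to single bonds, how does the barrier of this step depend on the kind of calculation, and what allowance does a next step of its class need?

A carbon-nitrogen bond forms, a carbon-oxygen bond forms, a carbon-nitrogen double bond becomes a single bond and a carbon-oxygen double bond becomes a single bond: this step and the other members of its class, steps that start from two molecules, taken from a public data set and computed anew, share this pattern of bonds. For the class it counts which bonds change and which of them share an atom, nothing else in the molecules; no member has more than 9 non-hydrogen atoms.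

The imine `C/[N:4]=[CH:3]\C` supplies C3 and N4. C3 bears one hydrogen and a methyl group, and N4 bears a methyl group of its own. Formamide, `N[CH:6]=[O:8]`, supplies C6 and O8. C6 bears one hydrogen and an amino group, and O8 is the carbonyl oxygen on C6. Each molecule offers the other one atom at each end of its double bond: N4 pairs with C6, and C3 pairs with O8. At the saddle point the reacting atoms form a ring of four atoms. New in the product, `C[N:4]1[CH:6](N)[O:8][CH:3]1C`, is a four-membered ring that runs N4, C6, O8, C3. C3 now bears O8 and N4 beside its hydrogen and methyl group, C6 bears N4 and O8 beside its hydrogen and amino group, and N4 has three single bonds, to C3, to C6 and to its methyl group.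

Gas phase, electronic energies, barriers from the separated molecules; the geometries come from B3LYP-D3(BJ)/def2-SVP. From B3LYP/def2-SVP to B3LYP-D3(BJ)/def2-SVP this step's barrier goes from 46.3 kcal/mol to 41.5 kcal/mol: by -4.8 kcal/mol. That move has a median of -4.7 kcal/mol in its class (88 steps computed alike) and runs from -5.9 kcal/mol to -3.9 kcal/mol in eight of ten: this step lies inside that span. For a next step computed alike expect the barrier at B3LYP-D3(BJ)/def2-SVP within 1.2 kcal/mol of its barrier at B3LYP/def2-SVP plus the class's median: in the class itself that held for eight of ten or more of the steps. Taken as it is, this step's barrier at B3LYP/def2-SVP misses the one at B3LYP-D3(BJ)/def2-SVP by 4.8 kcal/mol; adding the median gives 41.6 kcal/mol and leaves 0.1 kcal/mol: within the allowance. The 88 steps counted include this step.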